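The bonds at stake are read from the step itself: `[Rh+2:3]<-1<-2<-3<-4(<-[cH]5[cH]1[cH]4[cH-]3[cH]25)(<-[n:5]1cc(Cc2cncc(C)c2)ccc1-c1n(C)nc[cH:6]1)[O:2]C(=[O:1])C(C)(C)C>>[Rh+2:3]<-1<-2<-3<-4<-5([c:6]6cnn(C)c6-c6[n:5]5cc(Cc5cncc(C)c5)cc6)(<-[cH]5[cH]4[cH]3[cH]1[cH-]25)<-[O:2]=C([OH:1])C(C)(C)C`. By the drawing, Rh3-C6 and H6-O1 form, and C6-H6 breaks. The step is a carbon-hydrogen cleavage at rhodium in which a bound carboxylate takes the hydrogen. At the start Rh3 holds cyclopentadienyl and pivalate. The pivalate sits on the metal through O2 and leaves O1 free, while N5 of the pyridine ring anchors the substrate, and the pyrazole ring on the neighbouring carbon carries C6. Though it is not drawn, at the start C6 is in contact with Rh3. The origin of both energies and geometries is OrbMol v2, a neural network potential.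

The forecaster was given the structures, the kind of step and a remark on the starting form, and no number. It took the metal for a cationic, electron-poor centre whose small, unsubstituted cyclopentadienyl ring donated less than a permethylated one, and it reasoned that the pyridine nitrogen and the adjacent pyrazole swung C6 towards Rh3 to close an almost strain-free metallacycle, with much of the reorganising already paid for by the contact at the start. It judged O1 a well-placed, fairly basic internal acceptor, a touch more basic than in an acetate, and C6 on its electron-rich pyrazole a good target for the electrophilic metal, and it therefore forecast a low barrier. At the top it pictured the metal-carbon bond as almost formed and C6-H6 as substantially stretched, with the hydrogen still nearer carbon than oxygen. For the finish it weighed a strong metal-aryl-type bond against a weakly held neutral acid on its carbonyl oxygen and a start that already enjoyed its contact, and it settled on a modestly downhill step.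

The calculation answers first on geometry. Rh3-C6 goes from 2.39 Å at the outset to 2.15 Å at the top and to 2.01 Å at the finish. On Rh3-C6 at the saddle the forecaster gave 2.16 Å, which is 0.01 Å too long. C6-H6 runs from 1.08 Å at the outset to 1.29 Å at the top. The forecast of 1.33 Å for C6-H6 in the transition structure turned out 0.04 Å too long. H6-O1 is 1.35 Å at the top and 0.98 Å at the finish. The angle C6-H6-O1 is 172° at the top, and the angle O2-Rh3-C6 is 97° at the top. The angle N5-Rh3-C6 is 78° at the top and 78° at the finish, and Rh3-N5 runs from 2.10 Å through 2.10 Å at the top to 2.11 Å. At the outset Rh3-O2 is 2.02 Å, at the top 2.06 Å, at the finish 2.13 Å.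

The energies come next, with their conditions stated first. OrbMol v2 approximates ωB97M-V/def2-TZVPD; a small network taught at that level on similar steps corrected the electronic energies. The system is a singly charged cation, taken without a counterion. Gas-phase electronic energy is meant, counted from the starting minimum. The calculation shows a climb of 7.5 kcal/mol to the saddle point. A single initial conformer lies behind the barrier. On the barrier the forecaster offered 9.0 kcal/mol, which is 1.5 kcal/mol too high. The barrier is counted from the form with a free carboxylate arm, not from the chelate. The step ends 9.3 kcal/mol below its start. The forecast of -4.0 kcal/mol for end minus start ended up 5.3 kcal/mol too high. The earlier and later steps of the cycle were left out. The electronic energies hold no zero-point energy, while a hydrogen moves in this step.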